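The structure is drawn here: `Cn1nc(-c2cnc3[nH]cc(C(=O)N[C@H:7]([CH2:2]C)[C:5]([N:1]4[CH2:3]C(C#N)[CH2:4]4)=[O:6])c3n2)c2ccc(Cl)cc21`. At its far end, a methyl group sits on a ring nitrogen of an indazole, and the benzene ring of that indazole carries a chlorine. The indazole is joined by a carbon of its pyrazole ring to the pyrazine ring of a fused pyrrolopyrazine. The pyrrole ring of this fused system bears a hydrogen on its nitrogen and, on a carbon, a secondary carboxamide. The nitrogen of that carboxamide leads to the stereocentre C7, which holds a hydrogen, an ethyl group entered at C2, and the carbonyl carbon C5. C5 carries O6 and is bonded to N1, the nitrogen of an azetidine ring. From N1 the ring runs through the methylene carbons C3 and C4 to a carbon bearing a nitrile group. The step is a rotation about the carbon-nitrogen bond of a tertiary amide. The azetidine turns about C5-N1, with C3 and C4 on the nitrogen side of the bond and O6 and C7 on the carbon side. OrbMol v2 (a neural network potential) yielded both geometries and energies. The drawing leaves several questions open. Which ring carbon faces O6 at each end of the motion? Does N1 keep its shape on the way up? What happens to the C5-N1 bond at the top? Does the ethyl-bearing stereocentre stay still? How tall is the barrier? C3 and C4 trade places: C3 is on the side of O6 at the outset, C4 at the finish. The dihedral angle O6-C5-N1-C4 goes from about 160° at the outset to 45° at the top and to about -15° at the finish. The dihedral angle O6-C5-N1-C3 moves from about 10° through -58° at the top to about -155°. At the top both groups on N1 lean toward O6, one on each face of the carbonyl plane. Just one of the two paths over the top was calculated. C5-N1 goes from 1.36 Å at the outset to 1.44 Å at the top and to 1.36 Å at the finish. The angle sum at N1 is 355° at the outset, about 320° at the top and 350° at the finish. A turn about C7-C5 comes with the motion. The dihedral angle C2-C7-C5-O6 moves from about 25° at the outset to 97° at the top and to about 85° at the finish. The potential approximates ωB97M-V in def2-TZVPD. C5-O6 is 1.22 Å at the outset, 1.20 Å at the top and 1.22 Å at the finish. C5-C7 reads 1.51 Å at the top, against 1.53 Å at the outset and 1.53 Å at the finish. The energies complete the walk. The scale is gas-phase electronic energy, from the first minimum, unless said otherwise. The second minimum sits 3.0 kcal/mol above the first in electronic energy. The climb from the outset to the top takes a 13.7 kcal/mol barrier in electronic energy. The path started from one starting conformer. With thermal terms included, the same climb amounts to 13.7 kcal/mol as the free energy of activation at 298 K (low modes after Grimme). In free energy at 298 K, the end minus the start is 2.8 kcal/mol.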